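`C=C/[CH:3]=[N+:2](\C)[CH2-:1].N#CC[CH:8]=[CH2:5]>>C=C[C@@H:3]1[N:2](C)[CH2:1][C@H:8](CC#N)[CH2:5]1`

`C=C/[CH:3]=[N+:2](\C)[CH2-:1].CO[CH:8]=[CH2:5]>>C=C[C@@H:3]1[N:2](C)[CH2:1][C@H:8](OC)[CH2:5]1`

The pair shown is made of two reactions of a single class: each time, from left to right as drawn, a 1,3-dipolar cycloaddition of an azomethine ylide to an alkene.

The cyanomethyl member and the methoxy member share one molecule on the left-hand side, an azomethine ylide: N2 carries a formal positive charge and a double bond to C3, the methylene carbon C1 carries a formal negative charge, N2 bears a methyl group and C3 a vinyl group. Beside it stands an alkene, with its double bond between the terminal methylene carbon C5 and C8, which bears one substituent. The right-hand side of each reaction is a single neutral molecule with a ring of five atoms, running N2, C1, C8, C5, C3 and back to N2. The two new bonds are C3-C5 and C1-C8. C3-N2 drops to a single bond, C5-C8 drops to a single bond, and the formal charges on N2 and C1 are gone. The one group that is changed is the substituent on C8: the cyanomethyl member has a cyanomethyl group, bonded through its methylene carbon, and the methoxy member a methoxy group, bonded through its oxygen. On both sides of each reaction this group sits directly on C8, an atom whose bonds change: an alkene carbon on the left, a ring carbon bonded to C1 and C5 on the right.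

A reaction energy is, for both members, the difference between the separate, relaxed molecules of the two sides, left-hand side subtracted from right-hand side; at neither level is a structure relaxed again: reactants and products stand as optimised at B3LYP-D3(BJ)/def2-SVP; only the level changes; the reaction energies stay electronic and in the gas phase; lower means more negative or less positive, and a lower member is named only where the two differ by more than 1.0 kcal/mol. At B3LYP-D3(BJ)/def2-SVP, -63.1 kcal/mol is computed as the reaction energy of the cyanomethyl member, -56.1 kcal/mol as that of the methoxy member; the difference comes to 7.0 kcal/mol, and the lower value belongs to the cyanomethyl member. At B3LYP-D3(BJ)/def2-TZVP the cyanomethyl member shows a reaction energy of -56.7 kcal/mol, the methoxy member one of -50.3 kcal/mol; the two differ by 6.4 kcal/mol, with the cyanomethyl member the lower. The difference, the methoxy member's reaction energy less the cyanomethyl member's, is itself a reaction energy: that of a formal exchange, the methoxy member's reaction run forwards and the cyanomethyl member's run backwards. As the level changes, the cyanomethyl member's reaction energy shifts by +6.4 kcal/mol, the methoxy member's by +5.8 kcal/mol: the difference goes from +7.0 kcal/mol to +6.4 kcal/mol, a change of 0.6 kcal/mol. For this class the count runs over 603 pairs, which draw on 487 reactions: this change of level shifts a reaction energy by 6.9 kcal/mol and the difference within a pair by 0.5 kcal/mol, median sizes; in eight pairs out of ten the difference changes by at most 1.1 kcal/mol; of 488 pairs with a lower member at B3LYP-D3(BJ)/def2-SVP, that member is still the lower at B3LYP-D3(BJ)/def2-TZVP in 441, the other one in none, and the call is too close in 47; this pair was itself counted for the class. If a further pair from the class is to be judged, the difference at B3LYP-D3(BJ)/def2-TZVP can be put equal to the one at B3LYP-D3(BJ)/def2-SVP, a rule that is off by 1.1 kcal/mol or less eight times out of ten; of the 488 ranked pairs the ranking survives in 441; single reaction energies are shifted at least twice as much, 6.9 kcal/mol against 0.5 kcal/mol in the median; what is measured is the change of level, not the error of either level. This pair's own difference changes by 0.6 kcal/mol between the two settings, within the rule's 1.1 kcal/mol; the ranking is the same both times: the cyanomethyl member lies lower at B3LYP-D3(BJ)/def2-SVP and at B3LYP-D3(BJ)/def2-TZVP.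

How often such an estimate holds was counted on some computed cases of the class; for further cases it may hold less often.

On the same geometries the more reliable ωB97M-V/def2-TZVP gives reaction energies of -71.9 kcal/mol for the cyanomethyl member and -65.8 kcal/mol for the methoxy member.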